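In `C[N:9]=[N+:6]=[N-:2].CCC(=O)/[CH:1]=[CH:7]\C>>CCC(=O)[C@@H:1]1[N:2]=[N:6][N:9](C)[C@@H:7]1C`, the azide carries a methyl group on N9 and nothing on N2, while the alkene carries a methyl group on C7 and a propanoyl group on C1. The carbon of that group bonded to C1 is a carbonyl carbon. The second member keeps the azide `C[N:9]=[N+:6]=[N-:2]` and the methyl group on C7 but has, in `C/[CH:7]=[CH:1]\C1OCCO1`, a 1,3-dioxolan-2-yl group on C1, whose carbon bonded to C1 is a ring carbon bearing two oxygens. In both members N9-C7 forms, N2-C1 forms and a ring of five atoms closes, while C7-C1 drops to a single bond and N9-N6 drops to a single bond. The one change sits directly on C1, an atom that gains a bond.

The forecaster reasoned that an azide would react most readily with an electron-poor alkene. It reasoned that the ketone of the propanoyl group would pull electron density out of the double bond through the pi system and would lower the empty orbital of the alkene. The forecaster argued that this carbonyl would also delocalize the negative charge building up at C1. The forecaster thought that the 1,3-dioxolan-2-yl group would withdraw only inductively through sigma bonds and could not conjugate with the alkene. The forecaster expected the propanoyl member to have the lower barrier. The forecaster guessed a size for the gap as well. Unless the sentence names something else, read every energy as electronic energy at ωB97M-V/def2-TZVP on geometries from B3LYP-D3(BJ)/def2-SVP in the gas phase and every barrier as measured from the separated molecules. The blind forecast that the propanoyl member would have the lower barrier holds: the barrier in electronic energy above the separated molecules at ωB97M-V/def2-TZVP//B3LYP-D3(BJ)/def2-SVP in the gas phase for the 1,3-dioxolan-2-yl member, 19.0 kcal/mol, is higher than that for the propanoyl member, 15.9 kcal/mol. As for the size of the difference, the blind forecast of 3.0 kcal/mol for the gap by which the propanoyl member would lie below the other, both barriers taken in electronic energy above the separated molecules at ωB97M-V/def2-TZVP//B3LYP-D3(BJ)/def2-SVP in the gas phase, came out 0.1 kcal/mol too small, which counts as a hit. In the calculation, the barrier in electronic energy above the separated molecules at ωB97M-V/def2-TZVP//B3LYP-D3(BJ)/def2-SVP in the gas phase of the 1,3-dioxolan-2-yl member lies 3.1 kcal/mol above that of the propanoyl member.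

The varied group stands on C1. The bond to ask about next is N2-C1. N2-C1 at the transition state of the propanoyl member, 2.23 Å, is longer than that bond at the transition state of the 1,3-dioxolan-2-yl member, 2.16 Å. The other forming bond, at the carbon bearing the methyl group, comes next. N9-C7 at the transition state of the propanoyl member, 2.07 Å, is shorter than that bond at the transition state of the 1,3-dioxolan-2-yl member, 2.18 Å. Setting the two bonds of one member side by side, N2-C1 at the transition state of the propanoyl member, 2.23 Å, is longer than N9-C7, 2.07 Å, and N9-C7 at the transition state of the 1,3-dioxolan-2-yl member, 2.18 Å, and N2-C1, 2.16 Å, are about the same. How far have the bonds come? By bond order is meant the Wiberg bond order in the IAO basis, at B3LYP-D3(BJ)/def2-SVP. The mean share of their change in bond order that the two forming bonds have made at the transition state of the propanoyl member, 35%, and that at the transition state of the 1,3-dioxolan-2-yl member, 33%, are about the same. How evenly do they change? The synchronicity at the transition state of the propanoyl member, 0.90, is smaller than that at the transition state of the 1,3-dioxolan-2-yl member, 0.96. The transition state is early in both members. Where does the step end? The reaction energy in electronic energy between the separate, relaxed molecules of the two sides at ωB97M-V/def2-TZVP//B3LYP-D3(BJ)/def2-SVP in the gas phase for the propanoyl member, -31.0 kcal/mol, is higher than that for the 1,3-dioxolan-2-yl member, -34.1 kcal/mol. A second pair of barriers comes from the geometry method: the barrier in electronic energy above the separated molecules at B3LYP-D3(BJ)/def2-SVP in the gas phase for the 1,3-dioxolan-2-yl member, 11.8 kcal/mol, is higher than that for the propanoyl member, 10.3 kcal/mol. Does the N9-C7 distance at the transition state go along with the barrier in this pair?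

In this pair the lower barrier in electronic energy above the separated molecules at ωB97M-V/def2-TZVP//B3LYP-D3(BJ)/def2-SVP in the gas phase goes with the shorter N9-C7 distance at the transition state.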